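The carbons of the bonds to make and break carry their labels in the reaction as drawn, `CC(=O)[C:7](=[CH2:4])[CH2:2][CH2:5][CH3:6]>>[CH2:6]=[CH2:5].CC(=O)[C:7]([CH3:4])=[CH2:2]`: C4-H6 to make, H6-C6 and C2-C5 to break. This step is classed by the bonds that change in it: a carbon-hydrogen bond forms, a carbon-carbon bond breaks, a carbon-hydrogen bond breaks, two carbon-carbon single bonds become double bonds and a carbon-carbon double bond becomes a single bond; the other members are steps that start from one molecule, taken from two public data sets and computed anew, that share this pattern. Membership goes by the changing bonds and by which of them share an atom, not by what else the molecule bears; the largest member has 10 non-hydrogen atoms. The starting molecule `[CH2:4]=[C:7]([CH2:2][CH2:5][CH3:6])C(C)=O` is a ketone. Its acetyl group stands on C7, and C7 carries two other carbons: the methylene end C4, joined to it by a double bond, and C2, the head of a straight chain of three carbons. That chain reads C2, C5, C6. C2 and C5 are methylene carbons with two hydrogens each, and C6 is a methyl carbon with three, one of them H6. The hydrogen H6 is handed from the end of the chain to C4, and the chain is cut between its first two carbons. C5-C6 rises to a double bond, C7-C2 rises to a double bond, and C4-C7 drops to a single bond. At the saddle point C4, C7, C2, C5, C6 and H6 stand as a ring of six atoms. The products are ethene, `[CH2:6]=[CH2:5]`, made of C5 and C6 with two hydrogens on each, and the ketone `[CH2:2]=[C:7]([CH3:4])C(C)=O`, in which C4 is a methyl carbon holding the former H6 and C2 is the new methylene end on C7. One level throughout, B3LYP-D3(BJ)/def2-SVP, gas phase, geometries and harmonic frequencies included; in this class one molecule passes through the saddle point; each barrier is taken from the minimum at the reactant end of the path. No vibration is ever at rest; what all of them keep at absolute zero is the zero-point energy, and its change enters the barrier. This step has an electronic barrier of 53.5 kcal/mol; with zero-point energy it stands at 49.5 kcal/mol: a correction of -4.0 kcal/mol. Over 41 counted steps of the class: a median correction of -4.3 kcal/mol, -5.2 kcal/mol to -3.6 kcal/mol for four in five; this step's correction lies inside that range. To estimate a further step of this class, take 4.3 kcal/mol off its electronic barrier and expect to be within 0.9 kcal/mol, as for at least four in five counted steps. Here: 53.5 kcal/mol less 4.3 kcal/mol leaves 49.2 kcal/mol, against 49.5 kcal/mol computed: 0.3 kcal/mol apart, inside the margin.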